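`Brc1ccc[n:4][c:3]1[N:5]=[N+:6]=[N-:9]>>Brc1ccc[n:4]2[n:9][n:6][n:5][c:3]12`

`CCc1ccc[n:4][c:3]1[N:5]=[N+:6]=[N-:9]>>CCc1ccc[n:4]2[c:3]1[n:5][n:6][n:9]2`

The pair shown is made of two reactions of a single class: each time, from left to right as drawn, an azide-tetrazole ring closure.

The single change between the two structures lies at one ring position: the bromo member, drawn first, carries a bromine atom there, and the ethyl member, drawn second, carries an ethyl group. The left-hand side of each reaction is a six-membered pyridine ring in which the ring nitrogen N4 is bonded to the ring carbon C3. C3 bears an azide chain of N5, N6 and N9 in a row, with N5 on C3, a positive formal charge on N6 and a negative formal charge on N9. The right-hand side of each reaction is a fused bicycle: a five-membered tetrazole ring of N4, N9, N6, N5 and C3 shares the atoms N4 and C3 with the six-membered ring. The new bond is N4-N9, which closes this ring, and no connection between atoms is gone. The formal charges on N6 and N9 are absent from the right-hand side. C3-N5, drawn as a single bond on the left, and N6-N9, drawn as a double bond on the left, are both ring bonds of the tetrazole on the right. On both sides of both members, the bromine atom or the ethyl group stands on the ring carbon bonded to C3, next to an atom whose bonds change. That carbon is bonded to none of N4, N5, N6 and N9.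

Lower means further towards the negative; at 1.0 kcal/mol or less apart, two reaction energies are too close to call; one definition serves both members: right-hand side less left-hand side, taken between the reactant and the product, each at its lowest located minimum; only the level changes; the reaction energies stay electronic and in the gas phase; structures are not part of the comparison: reactants and products are those optimised at B3LYP-D3(BJ)/def2-SVP for both levels.

At B3LYP-D3(BJ)/def2-SVP the reaction energy of the bromo member is 2.2 kcal/mol and that of the ethyl member -0.3 kcal/mol; the difference comes to 2.5 kcal/mol, and the lower value belongs to the ethyl member.

At B3LYP-D3(BJ)/def2-TZVP the bromo member shows a reaction energy of 2.2 kcal/mol, the ethyl member one of -0.4 kcal/mol, so that the ethyl member lies 2.6 kcal/mol lower.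

The difference, the ethyl member's reaction energy less the bromo member's, is what a formal exchange would cost or give: the ethyl member's reaction forwards together with the bromo member's backwards.

On going from B3LYP-D3(BJ)/def2-SVP to B3LYP-D3(BJ)/def2-TZVP the reaction energy of the bromo member shifts by 0.0 kcal/mol, the one of the ethyl member by -0.1 kcal/mol; the difference was -2.5 kcal/mol and becomes -2.6 kcal/mol: a change of 0.1 kcal/mol.

For this class the count runs over 447 pairs, which draw on 391 reactions: this change of level shifts a reaction energy by 0.1 kcal/mol and the difference within a pair by 0.1 kcal/mol, median sizes; in eight pairs out of ten the difference changes by at most 0.3 kcal/mol; a lower member can be named at B3LYP-D3(BJ)/def2-SVP in 162 pairs: at B3LYP-D3(BJ)/def2-TZVP the same member is lower in 153, the other in none, and the call is too close in 9; the pairs counted for the class include this pair.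

On a further pair from this class, take the difference at B3LYP-D3(BJ)/def2-TZVP to be its value at B3LYP-D3(BJ)/def2-SVP: within 0.3 kcal/mol of that value eight times out of ten; the ranking is kept in 153 of 162 ranked pairs; single reaction energies are shifted no more than differences in this class: 0.1 kcal/mol against 0.1 kcal/mol in the median; what is measured is the change of level, not the error of either level.

This pair's own difference changes by 0.1 kcal/mol between the two settings, within the rule's 0.3 kcal/mol; at B3LYP-D3(BJ)/def2-SVP as at B3LYP-D3(BJ)/def2-TZVP, the lower reaction energy belongs to the ethyl member.

How often such an estimate holds was counted on some computed cases of the class; for further cases it may hold less often.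

The reaction energies are better taken from ωB97M-V/def2-TZVP, which on the same geometries gives -3.7 kcal/mol for the bromo member and -6.1 kcal/mol for the ethyl member. In electronic energy the step for the bromo member is therefore downhill, not uphill.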